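Student: When this nitrile imine meets this alkyne, how does the ring get made along the path, and how high is the barrier?

Tutor: Good question, and the structures take us some of the way. Start at the reactant end, with the two molecules as drawn: `C[C:2]#[N+:7][N-:6]c1ccccc1.COC[C:9]#[CH:4]>>COC[c:9]1[n:6](-c2ccccc2)[n:7][c:2](C)[cH:4]1`. The step drawn here, read from left to right, is a 1,3-dipolar cycloaddition of a nitrile imine to an alkyne.

Take the left partner, `C[C:2]#[N+:7][N-:6]c1ccccc1`. The atoms that matter in it form a chain: C2, N7 and N6. C2 carries a methyl group and is joined to N7 by a triple bond. N7 bears a formal positive charge. N6 bears a formal negative charge and carries the phenyl ring. The other molecule, `COC[C:9]#[CH:4]`, has a triple bond between C4 and C9. C4 is the terminal carbon and holds a hydrogen, and C9 carries the methoxymethyl group.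

Now read the right side, `COC[c:9]1[n:6](-c2ccccc2)[n:7][c:2](C)[cH:4]1`. Two bonds form: C2-C4 and N6-C9. The ring in `COC[c:9]1[cH:4][c:2](C)[n:7][n:6]1-c1ccccc1` is five-membered, with two nitrogens side by side. The methyl group stays on C2, the phenyl ring on N6 and the methoxymethyl group on C9, and C4 keeps its hydrogen. C2-N7 and C4-C9 are triple bonds on the left and ring bonds on the right.

The drawing ends there, and the rest needs the calculation. For the energies, unless something else is named, barriers are counted from the complex of the two partners and given in electronic energy, in the gas phase, at B3LYP-D3(BJ)/def2-SVP. For the bonds, charges are IAO charges and bond orders are Wiberg bond orders in the IAO basis.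

Where does the transition state lie? The transition state comes at 16% of the stretch of the path in which the bonds change. Judged by how far the bond changes have come at the transition state, 14% on average (under 40% early, over 60% late), the transition state is early; the per cent of the stretch says where it lies on the way, which is another measure. Look at C2-C4 and N6-C9 there: once 16% of the stretch of the path in which the bonds change lies behind, the electronic energy at B3LYP-D3(BJ)/def2-SVP in the gas phase has come to 8.9 kcal/mol above the complex of the two partners; C2-C4 measures 2.27 Å (bond order 0.23), N6-C9 measures 2.58 Å (0.14).

How high is that climb? The calculation gives an 8.9 kcal/mol barrier in electronic energy above the complex of the two partners at B3LYP-D3(BJ)/def2-SVP in the gas phase. Beside it stands a 10.9 kcal/mol barrier in electronic energy above the complex of the two partners at ωB97M-V/def2-TZVP//B3LYP-D3(BJ)/def2-SVP in the gas phase. The path has a single stage.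

Do the two new bonds change together or one after the other? Along the path N6-C9 lags behind C2-C4. In numbers, C2-C4 reaches half of its change at 37% of the stretch of the path in which the bonds change, and N6-C9 reaches half of its change at 58% of that stretch.

Then return to C2-C4 and N6-C9: once 52% of the stretch of the path in which the bonds change lies behind, the electronic energy at B3LYP-D3(BJ)/def2-SVP in the gas phase has come to 18.1 kcal/mol below the complex of the two partners; C2-C4 measures 1.63 Å (bond order 0.92), N6-C9 measures 2.24 Å (0.54). The point at 52% of that stretch is not the path's end: its energy stands 81.3 kcal/mol above the minimum at the product end of the path. For the whole step, the calculation arrives at a reaction energy of -99.4 kcal/mol in electronic energy between the minima at the two ends of the path at B3LYP-D3(BJ)/def2-SVP in the gas phase.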